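The 2-pyridyl member is `O=[c:1]1[o:2][n:4][c:7](-[c:6]2ccccn2)[o:8]1>>O=[C:1]=[O:2].c1cc[c:6]([N:4]=[C:7]=[O:8])nc1`, and the 2-fluorophenyl member is `O=[c:1]1[o:2][n:4][c:7](-[c:6]2ccccc2F)[o:8]1>>O=[C:1]=[O:2].Fc1cccc[c:6]1[N:4]=[C:7]=[O:8]`. One class holds both reactions shown: taken from left to right as drawn, either one is a loss of carbon dioxide from a dioxazolone to an isocyanate (the Lossen type). The single change between the two structures is the group on C7: a 2-pyridyl group in the 2-pyridyl member, a 2-fluorophenyl group in the 2-fluorophenyl member. On the left-hand side of each reaction stands one molecule, a five-membered ring of C1, O2, N4, C7 and O8, with a carbonyl oxygen on C1. On the right-hand side stand two molecules: carbon dioxide, which holds C1 and O2, and an isocyanate, in which C6 is bound to N4, N4 to C7, and C7 to O8. In both members, C6-N4 is a new bond. C6-C7, N4-O2 and C1-O8 are gone. C7-O8 rises to a double bond, and so does O2-C1. The group stands on C7 on the left-hand side and on N4 on the right-hand side, bound through its ring atom C6, itself an atom whose bonds change. The atom that differs lies next to C6: a ring nitrogen in the 2-pyridyl member, a ring carbon bearing fluorine in the 2-fluorophenyl member. A reaction energy is, for both members, the difference between the separate, relaxed molecules of the two sides, left-hand side subtracted from right-hand side; reaction energies are ranked with their signs, the more negative being the lower, and not ranked at 1.0 kcal/mol or less apart; the four numbers rest on the structures optimised in the gas phase; the four reaction energies are electronic energies, computed at B3LYP-D3(BJ)/def2-SVP. The reaction energies in the gas phase are -47.1 kcal/mol (the 2-pyridyl member) and -43.7 kcal/mol (the 2-fluorophenyl member), so that the 2-pyridyl member lies 3.4 kcal/mol lower. For the reaction energy in a conductor-like polarizable continuum model of toluene the calculation returns -45.9 kcal/mol for the 2-pyridyl member and -42.5 kcal/mol for the 2-fluorophenyl member; the two differ by 3.4 kcal/mol, with the 2-pyridyl member the lower. Subtracting the 2-pyridyl member's reaction energy from the 2-fluorophenyl member's gives the energy of a formal exchange: the 2-fluorophenyl member's reaction forwards, the 2-pyridyl member's backwards. Putting the conductor-like model of toluene in place of the gas phase shifts the 2-pyridyl member's reaction energy by +1.2 kcal/mol and the 2-fluorophenyl member's by +1.2 kcal/mol; the difference is +3.4 kcal/mol both times: unchanged to the tenth. Within the class (269 counted pairs from 190 reactions), the median shift of a reaction energy is 0.6 kcal/mol in size, the median change of a difference 0.1 kcal/mol; eight in ten differences change by 0.3 kcal/mol or less; a lower member can be named in the gas phase in 104 pairs: in the conductor-like model of toluene the same member is lower in 100, the other in none, and the call is too close in 4; this pair was itself counted. Looking ahead to the next pair of this class, the difference in the conductor-like model of toluene can be put equal to the one in the gas phase, a rule that is off by 0.3 kcal/mol or less eight times out of ten; the ranking is kept in 100 of 104 ranked pairs; single reaction energies are shifted at least twice as much, 0.6 kcal/mol against 0.1 kcal/mol in the median; agreement between the two settings is counted; the accuracy of the continuum model is a separate matter. The rule holds exactly here: the difference is the same to the tenth at both settings; in the gas phase as in the conductor-like model of toluene, the lower reaction energy belongs to the 2-pyridyl member.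

How often such an estimate holds was counted on some computed cases of the class; for further cases it may hold less often.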